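`C[N:6]([CH:4]=[O:3])[CH2:9]O`

Looking at the page, N6 carries three groups, a methyl group, the formyl carbon C4 and the methylene carbon C9, in the reaction `C[N:6]([CH:4]=[O:3])[CH2:9]O>>C/[N:6]=[CH:4]/[O:3][CH2:9]O`. A carbon-oxygen bond forms, a carbon-nitrogen bond breaks, a carbon-nitrogen single bond becomes a double bond and a carbon-oxygen double bond becomes a single bond: this step and the other members of its class, steps that start from one molecule, taken from two public data sets and computed anew, share this pattern of bonds. For the class it counts which bonds change and which of them share an atom, nothing else in the molecule; no member has more than 10 non-hydrogen atoms. The starting material `C[N:6]([CH:4]=[O:3])[CH2:9]O` is a formamide with two groups on its nitrogen, and the hydroxymethyl group is the one that shifts. C4 bears one hydrogen, a single bond to N6 and a double bond to O3. C9 bears two hydrogens and a hydroxyl group, and its one link to the rest of the molecule is the bond to N6. O3 is a carbonyl oxygen with C4 as its only neighbour, two bonds from N6 and three bonds from C9 along the chain. C9-N6 breaks and C9-O3 forms, with C9 and its hydroxyl group passing from the nitrogen to the carbonyl oxygen of the same molecule. N6-C4 rises to a double bond and C4-O3 drops to a single bond. At the saddle point the reacting atoms C9, O3, C4 and N6 form a ring of four atoms. The product `C/[N:6]=[CH:4]/[O:3][CH2:9]O` is an imidate: N6 now bears the methyl group and a double bond to C4, C4 bears its hydrogen and O3, O3 bridges C4 and C9, and C9 bears two oxygens. Both barriers are electronic energies in the gas phase, counted from the minimum at the reactant end of the path, on geometries from B3LYP-D3(BJ)/def2-SVP. Between M06-2X/def2-TZVP and ωB97M-V/def2-TZVP this step's barrier moves by -3.1 kcal/mol: from 69.0 kcal/mol to 65.9 kcal/mol. Over 122 steps of the class, computed alike, that change has a median of -2.3 kcal/mol; its middle eight tenths run from -3.6 kcal/mol to -1.6 kcal/mol: this step lies inside that span. A next step of this class computed alike: its barrier at M06-2X/def2-TZVP plus the class's median, give or take 1.3 kcal/mol, is what to expect at ωB97M-V/def2-TZVP: it held in eight of ten or more of these steps. If nothing is added, this step's barrier at M06-2X/def2-TZVP is 3.1 kcal/mol off the one at ωB97M-V/def2-TZVP; once the median is added the distance is 0.8 kcal/mol (the sum: 66.7 kcal/mol): within the allowance. This step is itself among the 122 steps counted.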